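Let us put two things on the board and take our time with them. `c1no[c:10](=[O:8])[nH:6]1>>c1no[c+:10]([OH:8])[n-:6]1` is the first reaction, and `O[c:3]1o[o:11][c:9](=[O:2])[cH:4]1>>O[C:3]1([CH:4]=[C:9]=[O:2])O[O:11]1` is the second reaction. Do these barriers keep their order and their distance from one another on the way from electronic energy to free energy?

We leave the question standing and read the drawings. We begin on the left of the board, with `c1no[c:10](=[O:8])[nH:6]1`. It is a five-membered ring made of two carbons, two nitrogens and one oxygen. C10 is the ring carbon that carries the exocyclic oxygen O8 by a double bond, and it is bonded to both the ring oxygen and N6. N6 carries the hydrogen H6. The other ring carbon carries a hydrogen of its own and links N6 to the unlabelled nitrogen, which in turn is bonded to the ring oxygen.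

What changes here is the place of H6. N6-H6 breaks, and O8-H6 forms. O8-C10 drops to a single bond. We end at `c1no[c+:10]([OH:8])[n-:6]1`. There is now a hydroxyl group on C10 where the carbonyl group stood. N6 bears a formal negative charge in the drawing, and C10 a formal positive one. The ring itself is untouched, the same atoms in the same sequence. At the saddle point the reacting atoms H6, N6, C10 and O8 form a ring of four atoms.

Now the right of the board, `O[c:3]1o[o:11][c:9](=[O:2])[cH:4]1`. Again we have a five-membered ring, this time of three carbons and two oxygens, and the two oxygens are neighbours, a peroxide link inside the ring. C9 carries the exocyclic oxygen O2 by a double bond and is bonded to the ring oxygen O11 and to C4. C4 carries a hydrogen and is bonded to C3. C3 carries a hydroxyl group and is bonded to the unlabelled ring oxygen, which closes the ring to O11.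

Here it is O11 that changes its place, from one end of the three-carbon chain to the other. C9-O11 breaks, and C3-O11 forms. C3-C4 drops to a single bond, and C9-C4 rises to a double bond. We end at `O[C:3]1([CH:4]=[C:9]=[O:2])O[O:11]1`. The five-membered ring is gone, and in its place stands a three-membered ring of one carbon and two oxygens. C3 is the carbon of that new ring, and it keeps its hydroxyl group. It also carries the chain C4, C9, O2, in which C9 is doubly bonded to both of its neighbours, a ketene group. At the saddle point C3, C4, C9 and O11 form a ring of four atoms, and O2 stands outside it.

We step back and look at both drawings. Each starting molecule is a five-membered ring with a carbonyl group next to a ring oxygen. Each saddle point holds a ring of four atoms. The differences are many. One molecule keeps its ring and passes a hydrogen along its edge, while the other gives up its ring and passes an oxygen across. Nitrogen appears on the left of the board alone, the oxygen-oxygen link on the right alone. Formal charges are drawn in one product, and a new small ring with a ketene group in the other.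

On hydrogen and on the count of molecules, one or more of the bonds that form or break in the first reaction end at a hydrogen atom, in the second reaction none does; both start from one molecule and end as one.

Now we need energies, and a convention for them. Each barrier is counted from the minimum at the reactant end of the path; all stand at ωB97M-V/def2-TZVP on geometries from B3LYP-D3(BJ)/def2-SVP in the gas phase. Temperature 298.15 K; zero-point and thermal terms from the frequencies at B3LYP-D3(BJ)/def2-SVP. The barrier of the first reaction, kind by kind, in kcal/mol: 55.5 (electronic energy), 52.1 (with zero-point energy), 52.0 (enthalpy), 52.1 (free energy, harmonic, 1 atm), 52.1 (free energy, low modes after Grimme, 1 M). The second reaction's barrier in kcal/mol: electronic energy 55.3; with zero-point energy 53.1; enthalpy 53.4; free energy (harmonic, 1 atm) 52.7; free energy (low modes after Grimme, 1 M) 52.7.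

We go through the steps one at a time. On the zero-point step, zero-point energy shifts the first reaction's barrier by -3.4 kcal/mol and the second reaction's by -2.2 kcal/mol; 1.2 kcal/mol lies between the two steps, and the lower one is the first reaction's. On the move past enthalpy, going from enthalpy to free energy (harmonic, 1 atm) moves the first reaction's barrier by +0.1 kcal/mol and the second's by -0.7 kcal/mol: about the same step in both.

How does each zero-point step sit among reactions of its own kind? Among the 2,900 computed reactions from one molecule with a hydrogen among the atoms whose bonds form or break the zero-point step has a median of -3.7 kcal/mol and its first and last tenth at -5.5 kcal/mol and -2.6 kcal/mol: the first reaction's, -3.4 kcal/mol, lies between these two tenths. -2.2 kcal/mol is the second reaction's zero-point step; the 4,051 computed reactions from one molecule with no hydrogen among the atoms whose bonds form or break have a median of -1.8 kcal/mol, with the first tenth at -3.3 kcal/mol and the last at -0.8 kcal/mol: it lies between the two tenths.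

The change of standard state is still open. From 1 atm to 1 M neither free-energy barrier moves: in each reaction one species becomes one saddle point.

Back at our opening question, counted as the first reaction's barrier less the second's, the gap is +0.2 kcal/mol in electronic energy and -0.6 kcal/mol in free energy (low modes after Grimme, 1 M): it has moved by less than 1.0 kcal/mol. Finally, as in 81 of 100 pairs of this kind, the reaction with a hydrogen among the atoms whose bonds form or break has the lower zero-point step.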